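Start with the groups on and next to the reacting atoms in this step: `C/[N:1]=[CH:3]/[O:4][c:2]1ccc(Cl)cn1>>C[N:1]([CH:3]=[O:4])[c:2]1ccc(Cl)cn1`. As drawn, from left to right, this step is a Chapman rearrangement. What do you find on N1 in the reactant? A methyl group and a double bond to C3. C3 carries one hydrogen and O4, and O4 links it to C2 of a six-membered pyridine ring. What stands beside C2? On one side you see the ring nitrogen, bonded directly to it; on the other, a ring carbon bearing a hydrogen. The chlorine sits on the ring carbon para to C2. So the molecule on the left is an imidate whose oxygen carries a chloropyridyl ring. And the molecule on the right? It is a formamide: N1 bears the methyl group, the formyl carbon C3 and the ring carbon C2, and O4 now belongs to the formyl group. Which bonds change between the two? C2-N1 forms and C2-O4 breaks. C3-N1 drops to a single bond, and O4-C3 rises to a double bond. The barriers told here are electronic energies, all at B3LYP-D3(BJ)/def2-SVP; each barrier stands above the reactant at its lowest located minimum; every structure stays as optimised in the gas phase; a solvent model changes the energy alone. This step's barrier stands at 40.1 kcal/mol in the gas phase and at 38.6 kcal/mol in a conductor-like polarizable continuum model of toluene, and the shift is -1.5 kcal/mol. Looking at all 151 counted steps of this class, a median shift of -1.1 kcal/mol is found, and a span of -1.9 kcal/mol to -0.6 kcal/mol for eight of ten; this step is one of the counted; it lies within that span. For a further step that belongs to this class, take 1.1 kcal/mol off the value in the gas phase, and the result estimates that step's barrier in the conductor-like model of toluene, the margin being 0.8 kcal/mol, the farthest that the span runs from its median; such a margin leaves the continuum model's own error aside; at 0.8 kcal/mol the margin is over half of the median's 1.1 kcal/mol: the rule says which way the barrier shifts rather than how far. Worked through for this step, 40.1 kcal/mol less 1.1 kcal/mol equals 39.0 kcal/mol, beside 38.6 kcal/mol computed in the conductor-like model of toluene, a distance of 0.4 kcal/mol, inside the margin; the barrier in the gas phase, left as it is, lies 1.5 kcal/mol from the value computed in the conductor-like model of toluene.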